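In `Br[C:6](=[CH2:5])[CH:7]=[O:1].CO[C:3](OC)=[CH2:8]>>CO[C:3]1(OC)[CH2:5][C:6](Br)=[CH:7][O:1][CH2:8]1` two bonds have to be made, C5-C3 and O1-C8, and none of the bonds drawn in the two reactants is lost altogether. The four atoms O1, C7, C6 and C5 make up a chain of two conjugated double bonds in the unsaturated aldehyde `[CH2:5]=[C:6](Br)[CH:7]=[O:1]`: O1 is the carbonyl oxygen, C7 the carbonyl carbon with its hydrogen, C6 the carbon that bears the bromine, and C5 a methylene end. The other partner, the ketene acetal `[CH2:8]=[C:3](OC)OC`, offers the two atoms of one double bond: C3 bears both methoxy groups and C8 is a methylene end. The product `CO[C:3]1(OC)[CH2:8][O:1][CH:7]=[C:6](Br)[CH2:5]1` holds a six-membered ring of five carbons and one oxygen. The ring runs C3, C5, C6, C7, O1, C8 and closes back on C3. The pairing can be read from the drawn product: the methylene carbon C5 is bonded to the acetal carbon C3, and the oxygen O1 to the methylene carbon C8. The other bond changes come from counting double bonds. The reactants carry three double bonds between these atoms, and the product carries one. C5-C6 drops to a single bond, C7-O1 drops to a single bond and C3-C8 drops to a single bond, while C6-C7 rises to a double bond. The bromine stays on C6, and C7 keeps its hydrogen and is now bonded to the ring oxygen. C3 keeps both methoxy groups and has C5 and C8 as its ring neighbours. C5 and C8 remain methylene groups. All these changes belong to a single step, with one saddle point between the complex of the two partners and the product.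

No structure was relaxed in a solvent: each number there rests on single points at the gas-phase geometries and is set against the gas phase; energies are electronic, at B3LYP-D3(BJ)/def2-SVP, the barrier counted from the complex of the two partners; 0.5 kcal/mol or less counts as about the same. The calculation gives this step a barrier of 35.0 kcal/mol in the gas phase. In acetonitrile the conductor-like model leaves the barrier unchanged to the tenth of a kcal/mol and SMD lowers it by 0.1 kcal/mol: both count as about the same as in the gas phase. In toluene the conductor-like model leaves the barrier unchanged to the tenth of a kcal/mol and SMD leaves it unchanged to the tenth of a kcal/mol: both count as about the same as in the gas phase. Between the two solvents in the conductor-like model the barrier differs by 0.0 kcal/mol, which counts as about the same. Charges are IAO charges. The labelled atoms are O1, C5, C6 and C7 of the unsaturated aldehyde and C3 and C8 of the ketene acetal, and at them C5-C3 and O1-C8 form, C6-C7 rises to a double bond, and C5-C6, C7-O1 and C3-C8 each drop to a single bond. Signs aside, the labelled atoms bear 0.38 e less charge at the transition state than at the reactant end of the path. Of every 100 steps computed alike whose labelled atoms bear over 0.10 e less charge, signs aside, at the transition state, acetonitrile in the conductor-like model lowers the barrier in 31, leaves it about the same in 37 and raises it in 32: this step is one of the 37 with about the same barrier; in SMD acetonitrile leaves this step's barrier about the same.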